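Which groups sit at the reacting atoms of this step, and which bonds change between them?

The groups can be read off the reaction as drawn: `CS[C:3](=[S:9])[O:6][C@@:5](C)(C(C)C)[CH3:1]>>CS[C:3]([SH:9])=[O:6].CC(C)[C:5](C)=[CH2:1]`. As drawn, from left to right, this step is a Chugaev elimination.

The reactant, `CS[C:3](=[S:9])[O:6][C:5](C)([CH3:1])C(C)C`, is one neutral molecule. C3 carries three groups: a methylsulfanyl group, the sulfur S9 through a double bond, and the oxygen O6 through a single bond. O6 links C3 to C5. C5 bears O6 and three carbon groups: an unlabelled methyl group, an isopropyl group and the methyl group C1, and it carries no hydrogen of its own. C1 has three hydrogens, and one of them is the named H1. The five heavy atoms C1, C5, O6, C3 and S9 make an open chain, with H1 on the C1 end and the sulfur S9 on the other end. The isopropyl group, the unlabelled methyl group and the methylsulfanyl group stand beside this chain and carry no label.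

H1 changes partner: the H1-C1 bond breaks and the H1-S9 bond forms. The C5-O6 bond breaks as well, and this parts the molecule in two. C1-C5 rises to a double bond. O6-C3 rises to a double bond, and C3-S9 drops to a single bond. The six reacting atoms C1, C5, O6, C3, S9 and H1 form a ring of six atoms at the saddle point.

One product is the alkene `[CH2:1]=[C:5](C)C(C)C`, in which C1 is a methylene end and C5 holds the methyl and isopropyl groups. The other is `CS[C:3](=[O:6])[SH:9]`, in which O6 is a carbonyl oxygen on C3 and S9 is a thiol sulfur bearing the former H1.

B3LYP-D3(BJ)/def2-SVP for energies, geometries and harmonic frequencies alike, an ideal gas at 298.15 K and 1 atm; in this class one molecule passes through the saddle point, and barriers count from the reactant at its lowest located minimum. From electronic to Gibbs free energy a barrier adds three changes: zero-point energy, thermal enthalpy, and entropy times minus the temperature. 27.4 kcal/mol in electronic energy, 23.2 kcal/mol in free energy: a correction of -4.2 kcal/mol. One molecule keeps its translation and nearly all its rotation: the entropy term alone comes to -0.4 kcal/mol. 109 reactions counted for the class: a median correction of -4.8 kcal/mol, four in five between -5.9 kcal/mol and -3.2 kcal/mol; here it lies inside that range. Among these reactions a correction of -4.8 kcal/mol brought the electronic barrier to the one in free energy, within a margin of 1.6 kcal/mol, in at least four cases in five. For this reaction the median correction gives 22.6 kcal/mol, the computed barrier 23.2 kcal/mol: a gap of 0.6 kcal/mol, inside the margin.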